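In `[cH:2]1[cH:6][n:4][n:8][cH:5][n:11]1.C[CH:3]=[CH2:9]>>C[C@@H:3]1[C@H:6]2[CH:2]=[N:11][C@H:5]([N:8]=[N:4]2)[CH2:9]1`, a methyl group sits on C3 of the alkene, C9 at the other alkene carbon is a methylene end, and the ring carbons C5 and C6 each bear one hydrogen. The step drawn here, read from left to right, is a Diels-Alder reaction of an azine with an alkene.

What are the molecules on each side? On the left stand propene and a six-membered ring of three carbons and three nitrogens, with N4 bonded to N8 and with N11 between C2 and C5. On the right stands one bicyclic molecule: C5 and C6 are its bridgeheads, linked by three bridges of two atoms each, namely N4 and N8, C2 and N11, C3 and C9.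

Which bonds change? Two bonds form, C6-C3 and C5-C9, and no bond breaks. C3-C9 drops to a single bond. N4-N8 rises to a double bond, and C2-N11 rises to a double bond. C6-N4, N8-C5, C2-C6 and C5-N11 each drop to a single bond.

By reaction energy is meant the difference between the separate, relaxed molecules of the two sides; the geometries come from B3LYP-D3(BJ)/def2-SVP and stay the same at both levels; the comparison is of electronic energies in the gas phase.

This step's reaction energy is -8.2 kcal/mol at B3LYP/def2-SVP and -15.9 kcal/mol at B3LYP-D3(BJ)/def2-SVP: a shift of -7.7 kcal/mol.

Within the class, over 586 counted steps, the median shift is -10.4 kcal/mol and eight of ten fall between -12.3 kcal/mol and -8.6 kcal/mol; this step is among those counted and lies over that span.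

Given a further step of the class, its reaction energy at B3LYP/def2-SVP less 10.4 kcal/mol stands for the one at B3LYP-D3(BJ)/def2-SVP, usually to within 1.9 kcal/mol, that span's farthest reach from its median; the margin tells how well the one level can stand in for the other in this class, not how accurate either is.

For this step the rule yields -8.2 kcal/mol less 10.4 kcal/mol, that is -18.6 kcal/mol, where B3LYP-D3(BJ)/def2-SVP gives -15.9 kcal/mol; the two values lie 2.7 kcal/mol apart, outside the margin.

How often such an estimate holds was counted on some computed cases of the class; for further cases it may hold less often.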